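The case to be discussed is `CS[C:4]([O:7][CH2:8][C:2](OC(C)=O)=[CH2:3])=[S:9]>>CS[C:4](=[O:7])[S:9][CH2:3][C:2](OC(C)=O)=[CH2:8]`. A methylthio group sits on C4, which also carries O7 and the doubly bound S9. An acetoxy group sits on C2, the carbon that joins the two methylene carbons C8 and C3. As drawn, S9-C3 forms and O7-C8 breaks. C4-O7 and C8-C2 each rise to a double bond, while S9-C4 and C2-C3 each drop to a single bond. The step drawn here, read from left to right, is a concerted [3,3] rearrangement of an O-allylic thiono compound to the S-allylic thiolo compound. At the transition state the reacting atoms form a ring of six atoms, in the boat form.

From these structures alone, what height of barrier and what driving force might one anticipate? The forecaster reasoned that S9 would be a willing nucleophile toward C3. It expected the acetoxy group to stabilize positive charge developing at C2 and so lower the barrier, but that premise is mistaken, since an allyl unit carries such charge on its end carbons, here C3 and C8. The forecaster judged that the boat shape would add a penalty of its own. For the overall change, the forecaster reasoned that a carbonyl should be much stronger than a thiocarbonyl. It argued that trading a carbon-oxygen single bond for a carbon-sulfur single bond would cost less than that gain, and that the relocated alkene would lose nothing. The step should therefore be clearly downhill.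

For what follows, barriers are counted from the reactant at its lowest located minimum; unless something else is named they are given in electronic energy, in the gas phase, at ωB97M-V/def2-TZVP//B3LYP-D3(BJ)/def2-SVP. The calculation arrives at a barrier in electronic energy above the reactant at its lowest located minimum at ωB97M-V/def2-TZVP//B3LYP-D3(BJ)/def2-SVP in the gas phase that comes to 32.9 kcal/mol. On the climb itself, the blind forecast of 31.0 kcal/mol for the barrier in electronic energy above the reactant at its lowest located minimum at ωB97M-V/def2-TZVP//B3LYP-D3(BJ)/def2-SVP in the gas phase was 1.9 kcal/mol too low, which counts as a hit.

A second starting point is open to the count, and it yields a barrier in electronic energy above the minimum at the reactant end of the path at ωB97M-V/def2-TZVP//B3LYP-D3(BJ)/def2-SVP in the gas phase that comes to 32.9 kcal/mol.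

The level of theory is the next thing to vary: on the geometries optimised at B3LYP-D3(BJ)/def2-SVP, the saddle point's and those of the minima on both sides, the barrier in electronic energy above the reactant at its lowest located minimum in the gas phase comes to 25.7 kcal/mol at B3LYP-D3(BJ)/def2-SVP, 25.4 kcal/mol at B3LYP-D3(BJ)/6-31G(d), 33.9 kcal/mol at M06-2X/6-31G(d), 29.1 kcal/mol at PBE0-D3(BJ)/def2-SVP and 32.9 kcal/mol at ωB97M-V/def2-TZVP. Taking the shifts one at a time, set against B3LYP-D3(BJ)/def2-SVP, B3LYP-D3(BJ)/6-31G(d)//B3LYP-D3(BJ)/def2-SVP moves the barrier, counted from the reactant at its lowest located minimum, by 0.3 kcal/mol, which counts as about the same, both in electronic energy in the gas phase. Next, set against B3LYP-D3(BJ)/def2-SVP, M06-2X/6-31G(d)//B3LYP-D3(BJ)/def2-SVP raises the barrier, counted from the reactant at its lowest located minimum, by 8.2 kcal/mol, both in electronic energy in the gas phase. Then, set against B3LYP-D3(BJ)/def2-SVP, PBE0-D3(BJ)/def2-SVP//B3LYP-D3(BJ)/def2-SVP raises the barrier, counted from the reactant at its lowest located minimum, by 3.4 kcal/mol, both in electronic energy in the gas phase.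

Continuum media come last. For the first pair of models, going from the gas phase to a conductor-like polarizable continuum model of acetonitrile at B3LYP-D3(BJ)/def2-SVP, in electronic energy, moves the barrier, counted from the reactant at its lowest located minimum, by 0.1 kcal/mol, which counts as about the same, and going from the gas phase to the SMD (solvation model based on density) continuum model of acetonitrile at B3LYP-D3(BJ)/def2-SVP, in electronic energy, moves the barrier, counted from the reactant at its lowest located minimum, by 0.0 kcal/mol, which counts as about the same. For the second pair, going from the gas phase to a conductor-like polarizable continuum model of toluene at B3LYP-D3(BJ)/def2-SVP, in electronic energy, moves the barrier, counted from the reactant at its lowest located minimum, by 0.1 kcal/mol, which counts as about the same, and going from the gas phase to the SMD (solvation model based on density) continuum model of toluene at B3LYP-D3(BJ)/def2-SVP, in electronic energy, moves the barrier, counted from the reactant at its lowest located minimum, by 0.2 kcal/mol, which counts as about the same.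

The step leads on to the thiolo compound `C=C(CSC(=O)SC)OC(C)=O`. The path closes with a -12.9 kcal/mol reaction energy in electronic energy between the minima at the two ends of the path at ωB97M-V/def2-TZVP//B3LYP-D3(BJ)/def2-SVP in the gas phase. The same path also carries a -11.6 kcal/mol reaction energy in electronic energy between the minima at the two ends of the path at B3LYP-D3(BJ)/def2-SVP in the gas phase. The two sides as separate molecules show a -16.3 kcal/mol reaction energy in electronic energy between the separate, relaxed molecules of the two sides at ωB97M-V/def2-TZVP//B3LYP-D3(BJ)/def2-SVP in the gas phase. The blind forecast of -15.0 kcal/mol for the reaction energy in electronic energy between the separate, relaxed molecules of the two sides at ωB97M-V/def2-TZVP//B3LYP-D3(BJ)/def2-SVP in the gas phase was 1.3 kcal/mol too high, which counts as a hit.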